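`[CH2:4]=[O+:8][O-:7].CSc1ccc([CH:9]=[CH2:5])cc1`

C9 is the atom to watch: it bears the varied group, 4-(methylthio)phenyl in `[CH2:5]=[CH:9]c1ccc(SC)cc1` and tert-butyl in `[CH2:5]=[CH:9]C(C)(C)C`. Its neighbour C5 is a bare methylene end in both alkenes, and the other partner is the same carbonyl oxide each time, `C=[O+][O-]`. Drawn out for the aryl member, the reaction is `[CH2:4]=[O+:8][O-:7].CSc1ccc([CH:9]=[CH2:5])cc1>>CSc1ccc([C@H:9]2[CH2:4][O:8][O:7][CH2:5]2)cc1`. C4-C9 and O7-C5 form. C4-O8 drops to a single bond, and C9-C5 drops to a single bond. The product is a five-membered ring with two adjacent oxygens. The change sits directly on an atom that gains a bond: C9, which pairs with the carbon end of the dipole.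

From the structures the forecaster reasoned that the tert-butyl group would offer no conjugation with the alkene. It expected the quaternary carbon beside the forming bond to push the transition state up. In the aryl member it expected the ring to be conjugated with the alkene, with the para methylthio group feeding electron density into that ring. The forecaster argued that this would raise the occupied frontier level of the alkene and suit the electrophilic carbon end of the dipole. Partial charge or radical character at C9 should spread into the ring. The flat aryl group should also present less of an obstacle to C4. The forecaster concluded that the aryl member would have the lower barrier, by a clear margin.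

Unless something else is named, an energy here is an electronic energy at ωB97M-V/def2-TZVP on geometries from B3LYP-D3(BJ)/def2-SVP in the gas phase, and a barrier is counted from the separated molecules. The blind forecast that the 4-(methylthio)phenyl member would have the lower barrier holds: the barrier in electronic energy above the separated molecules at ωB97M-V/def2-TZVP//B3LYP-D3(BJ)/def2-SVP in the gas phase for the tert-butyl member, -0.2 kcal/mol, is higher than that for the 4-(methylthio)phenyl member, -3.6 kcal/mol. Now the size of the gap. The blind forecast of 4.0 kcal/mol for the gap by which the 4-(methylthio)phenyl member would lie below the other, both barriers taken in electronic energy above the separated molecules at ωB97M-V/def2-TZVP//B3LYP-D3(BJ)/def2-SVP in the gas phase, came out 0.6 kcal/mol too large, which counts as a hit. Going from the tert-butyl group on C9 to the aryl group, the barrier in electronic energy above the separated molecules at ωB97M-V/def2-TZVP//B3LYP-D3(BJ)/def2-SVP in the gas phase of the 4-(methylthio)phenyl member lies 3.4 kcal/mol below that of the tert-butyl member.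

Now the transition states, one bond at a time. Bond orders are Wiberg bond orders in the IAO basis, at B3LYP-D3(BJ)/def2-SVP. The varied group stands on C9. The bond to ask about is C4-C9, then O7-C5 at the other end of the dipole. At the transition state of the tert-butyl member, C4-C9 and O7-C5 are about equally far along. At the transition state of the 4-(methylthio)phenyl member, O7-C5 and C4-C9 are about equally far along. Setting the two members side by side, the two members are about the same in the mean share of their change in bond order that the two forming bonds have made, the share of its change in bond order that C4-C9 has made, the share of its change in bond order that O7-C5 has made and the synchronicity, all at the transition state. As for where on the path each saddle point sits, the transition state is early in both members.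

Where the step ends, the reaction energy in electronic energy between the separate, relaxed molecules of the two sides at ωB97M-V/def2-TZVP//B3LYP-D3(BJ)/def2-SVP in the gas phase for the tert-butyl member, -70.0 kcal/mol, is lower than that for the 4-(methylthio)phenyl member, -68.8 kcal/mol. One last check on how much hangs on the method: the barrier in electronic energy above the separated molecules at B3LYP-D3(BJ)/def2-SVP in the gas phase for the 4-(methylthio)phenyl member, -6.5 kcal/mol, is lower than that for the tert-butyl member, -3.7 kcal/mol.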